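All geometries, bond orders and charges below come from B3LYP-D3(BJ)/def2-SVP in the gas phase, and every number is what this model gives. Now the structures. The reactant `CS[C:6](=[S:9])[O:5][CH2:3][CH:7](C)C` must fall apart into `CS[C:6]([SH:9])=[O:5]` and `C[C:7](C)=[CH2:3]`. What has to happen for that? H7-C7 breaks, H7-S9 forms, and C3-O5 breaks. C7-C3 rises to a double bond, O5-C6 rises to a double bond, and C6-S9 drops to a single bond. C7 bears two methyl groups and the hydrogen that moves; C6 bears a methylthio group beside S9 and O5. Counting H7, C7, C3, O5, C6 and S9 gives a ring of six reacting atoms.

Can H7 reach S9 at all while C3 is still tied to O5? The saddle point shows an angle H7-C7-C3-O5 of 10° at the transition state. How stretched are the three bonds there? The calculation gives H7-S9 at 1.83 Å and H7-C7 at 1.23 Å and C3-O5 at 2.04 Å at the transition state. For scale, the starting values are H7-C7 at 1.10 Å at the reactant end of the path and C3-O5 at 1.44 Å.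

Lengths of unlike bonds are hard to weigh against each other, so what do the bond orders say? C3-O5 has come 61% of the way from its reactant to its product Wiberg bond order at the transition state, while H7-C7 has come 38% of the way from its reactant to its product Wiberg bond order and H7-S9 has come 32% of the way from its reactant to its product Wiberg bond order. Is the hydrogen handed over in one motion, or released and then caught? Along the path H7-C7 and H7-S9 change together. Does any intermediate interrupt the route? Here the path runs in one stage.

Does oxygen take up charge as its bond to carbon opens? The answer is O5 carrying an IAO charge of -0.30 e at the reactant end of the path and O5 carrying an IAO charge of -0.42 e at the transition state.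

Where between the two ends does the saddle point lie? By the bond orders, the transition state is central.

Only now the price: what does it cost to reach this ring? The single-point energy yields a barrier of 48.2 kcal/mol in electronic energy above the reactant at its lowest located minimum at M06-2X/def2-SVP//B3LYP-D3(BJ)/def2-SVP in the gas phase. And where does the step end? The fragments arrive at a reaction energy of 15.1 kcal/mol in electronic energy between the separate, relaxed molecules of the two sides at M06-2X/def2-SVP//B3LYP-D3(BJ)/def2-SVP in the gas phase.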